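`C[C:1]1([CH3:4])ON[C:7](=O)[NH:9]1`

The ring of atoms in which the bonds change has four members at the saddle point, C1, C4, C7 and N9, in the reaction `C[C:1]1([CH3:4])ON[C:7](=O)[NH:9]1>>[H]/[N:9]=[C:1](\C)ON[C:7](=O)[CH3:4]`.

The class of this step gathers steps that start from one molecule, drawn from two public data sets and recomputed at one level, in each of which, as here, a carbon-carbon bond forms, a carbon-carbon bond breaks, a carbon-nitrogen bond breaks and a carbon-nitrogen single bond becomes a double bond. For the class it counts which bonds change and which of them share an atom, nothing else in the molecule; no member has more than 10 non-hydrogen atoms.

What is the starting molecule? It is a five-membered ring of C1, an oxygen, a nitrogen, C7 and N9. The ring oxygen is bonded to C1 and to the ring nitrogen, and that nitrogen bears one hydrogen and is bonded to C7.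

What sits at the reacting atoms? C1 bears two methyl groups, one of which is C4, besides the ring oxygen and N9. C4 carries three hydrogens. C7 is a carbonyl carbon, bonded to the ring nitrogen and to N9. N9 carries one hydrogen.

Which bonds change? C1-C4 breaks and C4-C7 forms, which gives the methyl group C4 a new carbon partner, C7. N9-C7 breaks, and the five-membered ring is open. C1-N9 rises to a double bond.

What is new in the product? It is an open chain. C7 now bears C4, its carbonyl oxygen and the chain nitrogen. C1 bears its remaining methyl group, the chain oxygen and a double bond to N9, and N9 bears one hydrogen.

B3LYP-D3(BJ)/def2-SVP for energies, geometries and harmonic frequencies alike, an ideal gas at 298.15 K and 1 atm; in this class one molecule passes through the saddle point, and barriers count from the minimum at the reactant end of the path.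

To reach a free energy of activation the electronic barrier is corrected for zero-point energy, for thermal enthalpy and, through minus the temperature times its change, for entropy.

For this step the calculation gives 86.5 kcal/mol in electronic energy and 83.4 kcal/mol in free energy: its correction is -3.1 kcal/mol.

-0.3 kcal/mol is the entropy term by itself: translation and nearly all rotation of the single molecule carry through to the saddle point unchanged.

Counted over 151 of the class's steps, the correction has a median of -3.0 kcal/mol; the middle four fifths reach from -4.1 kcal/mol to -1.5 kcal/mol; the step told here lies inside that range.

Taking 3.0 kcal/mol off the electronic barrier of each of these steps gave the one in free energy to within 1.5 kcal/mol in at least four cases in five: the margin to keep.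

Applied here the rule yields 83.5 kcal/mol, the calculation 83.4 kcal/mol; that leaves 0.1 kcal/mol, which is inside the margin.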